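The drawn reaction, `C1[N:8](C[C@H]2C(Oc3c(c(C)c(O)c(c32)C)C)(C)C)CCN(C)C1.N(C)C(=O)[CH2:6][Cl:4]>>O=C([CH2:6][N+:8]1(C[C@H]2C(C)(C)Oc3c2c(c(c(C)c3C)O)C)CCN(CC1)C)NC.[Cl-:4]`, places the methylene carbon C6 between Cl4 and the carbonyl carbon of an amide group, whose nitrogen bears a methyl group and one hydrogen. The other reacting atom, N8, is a ring nitrogen with three carbon neighbours, and one of them is the methylene arm to the fused ring system. N8-C6 forms and C6-Cl4 breaks. The products carry a positive charge on N8 and a chloride ion. In kind, the step is a substitution of halide by a tertiary amine.

The forecaster reasoned that a neutral pair turning into an ion pair would be the main cost of this step. It expected the amide carbonyl to ease the attack at C6. It expected the amide hydrogen to hold the departing chloride and to help further. The forecaster judged that the branched substituent on N8 should matter only modestly, and that C6 being a primary carbon would keep that effect small. The forecaster reasoned that simple amine and alkyl chloride cases should give the scale, and that these two helps should be subtracted from it. The forecaster pictured C6-Cl4 stretched well beyond its normal length. It expected N8-C6 to be substantially formed at the saddle point, and longer than in the product. The forecaster reasoned that a chloride gripped by the amide hydrogen should leave somewhat earlier, and that the forming bond need not be very short.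

Now the pictures themselves. The calculation returns C6-Cl4 at 1.79 Å in the path's first minimum and an N8-C6 distance of 1.49 Å at the product end of the path. Between them stands the transition state, with lengths of 2.05 Å for N8-C6 and 2.29 Å for C6-Cl4 in the transition state. On the forming bond, the forecast of 2.00 Å for N8-C6 ended up 0.05 Å too short. The guess of 2.35 Å for C6-Cl4 lay 0.06 Å too long.

GFN2-xTB gave both the charges and the Wiberg bond orders. The computed structure shows an N8-C6 bond order of 0.34 in the transition state and a C6-Cl4 bond order of 0.51. Which partner gives up electrons? The substrate has given up charge at the saddle point, and the chloroacetamide has taken up charge at the saddle point.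

How high is the climb? Both energies and geometries rest on OrbMol v2, a neural network potential. Gas-phase electronic energy is meant, measured from the partners' complex, where nothing else is named. This step carries a 29.6 kcal/mol barrier. The blind forecast of 20.0 kcal/mol for the barrier lay 9.6 kcal/mol too low. The path started from a single starting conformer. The potential was fitted to ωB97M-V/def2-TZVPD.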